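`Fc1c(F)c(F)c([C:8]#[C:4][CH2:6][B:9]2OCCO2)c(F)c1F.[CH2:5]=[O:2]`

A pentafluorophenyl group sits on C8, one end of the carbon-carbon triple bond of an alkyne, and the methylene carbon C6 stands next to the other end, C4. On C6 sits the boron atom B9 of a boronic ester. The ester is a five-membered ring of boron, two oxygens and two carbons, built from ethane-1,2-diol. The other reactant is formaldehyde, whose carbonyl carbon C5 carries two hydrogens and is double-bonded to the oxygen O2. As drawn, the reaction is `Fc1c(F)c(F)c([C:8]#[C:4][CH2:6][B:9]2OCCO2)c(F)c1F.[CH2:5]=[O:2]>>Fc1c(F)c(F)c([C:8](=[C:4]=[CH2:6])[CH2:5][O:2][B:9]2OCCO2)c(F)c1F`. As drawn, from left to right, this step is a propargylboration of an aldehyde, in which the far end of the triple bond takes the carbonyl carbon over a ring of six. The left side holds two molecules, the alkyne `Fc1c(F)c(F)c([C:8]#[C:4][CH2:6][B:9]2OCCO2)c(F)c1F` and formaldehyde `[CH2:5]=[O:2]`, and the right side holds one, `[CH2:6]=[C:4]=[C:8]([CH2:5][O:2][B:9]1OCCO1)c1c(F)c(F)c(F)c(F)c1F`. Two bonds are new on the product side: C8-C5 joins the aryl-bearing carbon to the former carbonyl carbon, and B9-O2 joins boron to the former carbonyl oxygen. One bond is gone: C6-B9 breaks, and the methylene carbon C6 is free of boron. C8-C4, triple on the left side, is a double bond on the right side. C4-C6 rises to a double bond, and O2-C5 drops to a single bond. The carbons C8, C4 and C6 make up an allene, with C4 at its centre and C6 as a methylene end. The chain of C8, C5, O2 and B9 links the allene to boron. Boron bears three oxygens in the product, a borate ester. A single level serves throughout, B3LYP-D3(BJ)/def2-SVP in the gas phase, for geometries and harmonic frequencies too; in this class two molecules become one; a reaction energy here is the product side's energy less the reactant side's, taken between the separate, relaxed molecules of the two sides. This step's reaction energy is -48.7 kcal/mol in electronic energy and -44.5 kcal/mol with zero-point energy: a correction of +4.2 kcal/mol. Every vibration keeps some energy even at absolute zero, its zero-point energy, and the correction is the change of that energy; where two molecules join, part of their translation and rotation turns into new vibrations, which add to the product side's zero-point energy. Class aside, over 30,156 computed steps in which two molecules become one, none larger than 28 non-hydrogen atoms, the median correction is +4.5 kcal/mol, four in five from +3.4 kcal/mol to +5.6 kcal/mol; where no class is known, the rule by the count of molecules serves: add 4.5 kcal/mol to the electronic reaction energy and keep a margin of 1.1 kcal/mol. That margin comes from the classes counted, most of them cycloadditions, and holds less often outside them. Taken by itself, this class has 48 counted steps with a median correction of +3.8 kcal/mol, and +3.1 kcal/mol to +4.3 kcal/mol holds four in five; this step lies inside that range. To estimate the reaction energy with zero-point energy of a further step of this class, add 3.8 kcal/mol to its electronic reaction energy and allow a margin of 0.7 kcal/mol, and at least four in five of the counted corrections lie that near the median; the two margins come from how far the corrections scatter; the error of the level itself is in neither. The rule by the count of molecules, worked on this step, gives -44.2 kcal/mol where the calculation has -44.5 kcal/mol: 0.3 kcal/mol apart, inside that rule's margin of 1.1 kcal/mol. With the class known, -48.7 kcal/mol plus 3.8 kcal/mol comes to -44.9 kcal/mol, which leaves 0.4 kcal/mol to the computed -44.5 kcal/mol, inside the class's margin of 0.7 kcal/mol; on this step the rule by the count of molecules is the closer of the two.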